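What could the forecaster see? It had the drawn structures, the bonds that change, the level and the medium. It had no number from the calculation, and every energy and every distance at the saddle point lay out of its sight.

The step on the page is `O=[C:9]1[CH:7]=[CH:5][C@:3]1(F)c1ccncc1>>O=[C:9]=[CH:7]/[CH:5]=[C:3](/F)c1ccncc1`.

The step drawn here, read from left to right, is an electrocyclic ring opening of a cyclobutenone to a vinylketene.

What can be read off the drawing? The reactant holds a four-membered ring with a carbonyl group in it. C3 bears a fluorine atom and a pyridyl group, and it is bonded to the carbonyl carbon C9. One bond breaks, and that bond is C9-C3. C9-C7 gains double-bond character, C5-C3 rises to a double bond, and C7-C5 drops to a single bond. In the product C9 is the central carbon of a ketene.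

How high should the climb be? The forecaster reasoned that the fluorine would rotate outward and the pyridyl group inward. It reasoned that the lone pairs of the fluorine could mix with the breaking bond. It expected this outward swing to bring the barrier down somewhat, while the inward pyridyl group should cost a small penalty. The forecaster thought the pyridyl ring would offer little stabilisation. The forecaster concluded that these effects should set its figure for the barrier.

What of the breaking bond and the look of the saddle point? The forecaster pictured C9-C3 stretched at the saddle point, with the fluorine just beginning to swing out. It judged the geometry to lie between the closed and the opened forms, and it concluded that the transition state would be central.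

Those are the claims, and each now needs its number. One convention comes first: energies are given in electronic energy at ωB97M-V/def2-TZVP//B3LYP-D3(BJ)/def2-SVP in the gas phase, unless something else is named, and a barrier is counted from the reactant at its lowest located minimum.

Which side of the drawn reaction lies lower? Between the two ends stands a reaction energy of -4.2 kcal/mol in electronic energy between the separate, relaxed molecules of the two sides at ωB97M-V/def2-TZVP//B3LYP-D3(BJ)/def2-SVP in the gas phase.

Is there one saddle point between them, or are there more? The path has a single stage. The saddle point carries a single imaginary frequency of 545i cm-1.

How high does it stand? The calculation puts the climb at a 25.9 kcal/mol barrier in electronic energy above the reactant at its lowest located minimum at ωB97M-V/def2-TZVP//B3LYP-D3(BJ)/def2-SVP in the gas phase. The blind forecast of 26.0 kcal/mol for the barrier in electronic energy above the reactant at its lowest located minimum at ωB97M-V/def2-TZVP//B3LYP-D3(BJ)/def2-SVP in the gas phase was 0.1 kcal/mol too high, which counts as a hit.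

What about the bond that breaks? The path opens with C9-C3 measuring 1.59 Å at the reactant end of the path and reaches C9-C3 measuring 2.13 Å at the transition state. The forecast of 2.13 Å for C9-C3 was exactly right, which counts as a hit.

A distance alone leaves open what the electrons are doing, and a second convention is needed for that: the bond orders are of Wiberg's kind, in the IAO basis and the charges are IAO charges, at B3LYP-D3(BJ)/def2-SVP.

Has charge moved on the two carbons of the breaking bond? The carbonyl carbon shows 0.36 e on C9 at the reactant end of the path and 0.39 e on C9 at the transition state. Its partner shows 0.25 e on C3 at the reactant end of the path and 0.20 e on C3 at the transition state.

And how far have the bonds come at the saddle point? The breaking bond has a bond order of 0.36 for C9-C3, and C9-C3 stands at 61% of its change in bond order. Around it the ring has a bond order of 1.30 for C9-C7, a bond order of 1.26 for C5-C3 and a bond order of 1.48 for C7-C5.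

As for the position of the saddle point on the path, the blind forecast that the transition state would be central does not hold: the saddle point is late.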